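The first thought on seeing `C[N-:8][N+:3]#[C:5]c1ccccc1.C[C:6]#[CH:7]>>C[n:8]1[n:3][c:5](-c2ccccc2)[cH:7][c:6]1C` goes to the five-membered ring on the right. The forecaster reasoned that gaining this pyrazole ring should make the step strongly downhill. The step drawn here, read from left to right, is a 1,3-dipolar cycloaddition of a nitrile imine to an alkyne. Partner A is `C[N-:8][N+:3]#[C:5]c1ccccc1`, which bears N3, C5 and N8, and partner B is `[CH:7]#[C:6]C`, which bears C6 and C7.

How high should the climb be? The forecaster thought partner A highly reactive. It expected that reactivity and the driving force to hold the barrier down, even with no activating group on partner B.

Which of the forming bonds should be the shorter at the saddle point? The drawn ring needs two new bonds, C5-C7 and N8-C6. The forecaster reasoned that C7 should carry the largest frontier coefficient of partner B. It thought C5 the electrophilic end of partner A. The forecaster concluded that the main interaction should run between these two atoms. It expected N8-C6 to lag behind C5-C7 at the transition state, since it judged N8 the electron-rich end.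

What should the transition state look like as a whole? The forecaster reasoned that the strong driving force and the easy climb should place it early on the path. It expected both forming bonds to be still long there.

In the calculation the frontier orbitals of the separate partners come first. Partner A has the HOMO of partner A at -5.8 eV at B3LYP-D3(BJ)/def2-SVP and the LUMO of partner A at -1.4 eV at B3LYP-D3(BJ)/def2-SVP. Partner B has the HOMO of partner B at -7.3 eV at B3LYP-D3(BJ)/def2-SVP and the LUMO of partner B at 1.3 eV at B3LYP-D3(BJ)/def2-SVP. How close do filled and empty orbitals come across the two partners? The gap from the HOMO of partner B to the LUMO of partner A at B3LYP-D3(BJ)/def2-SVP, 5.9 eV, is smaller than the gap from the HOMO of partner A to the LUMO of partner B at B3LYP-D3(BJ)/def2-SVP, 7.1 eV.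

Next comes the energy of the step. The setting, unless another is named: free energy (harmonic, 1 atm), ωB97M-V/def2-TZVP//B3LYP-D3(BJ)/def2-SVP, the gas phase, with a barrier measured from the complex of the two partners. Over the whole path the calculation arrives at a reaction energy that comes to -99.9 kcal/mol between the minima at the two ends of the path, in free energy (harmonic, 1 atm) at ωB97M-V/def2-TZVP//B3LYP-D3(BJ)/def2-SVP in the gas phase. Five levels can be set side by side for the climb to the saddle point. With the saddle point and the minima on both sides kept as optimised at B3LYP-D3(BJ)/def2-SVP, the barrier in free energy (harmonic, 1 atm) above the complex of the two partners in the gas phase comes to 13.7 kcal/mol at B3LYP-D3(BJ)/def2-SVP, 15.0 kcal/mol at B3LYP/6-31G(d), 13.0 kcal/mol at B3LYP-D3(BJ)/6-31G(d), 17.0 kcal/mol at ωB97X-D/def2-TZVP and 15.5 kcal/mol at ωB97M-V/def2-TZVP. The blind forecast of 17.0 kcal/mol for the barrier in free energy (harmonic, 1 atm) above the complex of the two partners at ωB97M-V/def2-TZVP//B3LYP-D3(BJ)/def2-SVP in the gas phase was 1.5 kcal/mol too high, which counts as a hit.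

Where do the forming bonds stand at the saddle point? The optimised structure has C5-C7 measuring 2.31 Å at the transition state. The forecast of 2.20 Å for C5-C7 was 0.11 Å too short, which counts as a hit. The other forming bond appears in the same structure, with N8-C6 measuring 2.51 Å. Regarding that distance, the forecast of 2.55 Å for N8-C6 was 0.04 Å too long, which counts as a hit. The path ends with C5-C7 measuring 1.42 Å at the product end of the path and N8-C6 measuring 1.37 Å.

One more question concerns the bond orders. For this question, the bond orders are of Wiberg's kind, in the IAO basis and the charges are IAO charges, at B3LYP-D3(BJ)/def2-SVP. How far have the bonds come at the saddle point? The computed structure has C5-C7 with a bond order of 0.22 at the transition state and N8-C6 with a bond order of 0.16. Within the partners themselves it has N3-N8 with a bond order of 1.46, C5-N3 with a bond order of 2.05 and C7-C6 with a bond order of 2.65. C5-C7 stands at 17% of its change in bond order, and N8-C6 stands at 13% of its change in bond order. The two forming bonds have made 15% of their change in bond order on average. The pair of forming bonds shows a synchronicity of 0.86 at the transition state. Along the path the bonds change in one stage. The blind forecast that the transition state would be early holds: the transition state is early.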